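`[CH:1]#[N+:9][NH-:7].C[C:3](C)=[CH:8]C1CCC1`

Let us look first at what has to be made and what has to change. Two new bonds have to form, C1-C3 and N7-C8, and we write the reaction on the board as drawn: `[CH:1]#[N+:9][NH-:7].C[C:3](C)=[CH:8]C1CCC1>>C[C:3]1(C)[CH:1]=[N:9][NH:7][C@@H:8]1C1CCC1`.

On the left stands `[CH:1]#[N+:9][NH-:7]`, a chain of three heavy atoms. C1 carries one hydrogen and is drawn with a triple bond to N9. N9 carries the formal plus charge and a single bond to N7. N7 carries one hydrogen and the formal minus charge. Next to it stands the alkene `C[C:3](C)=[CH:8]C1CCC1`. C3 bears two methyl groups, C8 bears one hydrogen and a ring of four carbon atoms, and a double bond joins C3 to C8.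

Now we read the right-hand side. C1 is joined to C3 and N7 is joined to C8, so a ring closes in `C[C:3]1(C)[CH:1]=[N:9][NH:7][C@@H:8]1C1CCC1`, and it has five atoms: C3, C1, N9, N7 and C8. C3-C8 drops to a single bond. C1-N9 is drawn triple on the left and double on the right. N9-N7 is drawn single on both sides, and every atom of the right-hand structure is drawn neutral.

As drawn, from left to right, this step is a 1,3-dipolar cycloaddition of a nitrile imine to an alkene.

Two conventions go up in the corner of the board: unless something else is named, an energy here is an electronic energy at B3LYP-D3(BJ)/def2-SVP in the gas phase and a barrier is counted from the complex of the two partners, and bond orders are Wiberg bond orders in the IAO basis.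

We have two bonds to form along this path. Where on it does the transition state lie? The transition state lies at 28% of the stretch of the path in which the bonds change. How far have the bond changes come at that point? Judged by how far the bond changes have come at the transition state, 24% on average (under 40% early, over 60% late), the transition state is early; the per cent of the stretch says where it lies on the way, which is another measure. Along the path the bonds change in one stage.

We now walk the path from the reactant end, keeping our eyes on C1 and C3, and on N7 and C8. 24% into the stretch of the path in which the bonds change, the electronic energy at B3LYP-D3(BJ)/def2-SVP in the gas phase stands at 13.6 kcal/mol above the complex of the two partners; C1-C3 is 2.32 Å long (bond order 0.22), N7-C8 is 2.50 Å long (0.17).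

How high is the barrier? The calculation arrives at a barrier of 13.8 kcal/mol in electronic energy above the complex of the two partners at B3LYP-D3(BJ)/def2-SVP in the gas phase. Right beside it stands a barrier of 15.4 kcal/mol in electronic energy above the complex of the two partners at ωB97M-V/def2-TZVP//B3LYP-D3(BJ)/def2-SVP in the gas phase.

We stay with the same four atoms, C1, C3, N7 and C8, and move on past the transition state. 76% into the stretch of the path in which the bonds change, the electronic energy at B3LYP-D3(BJ)/def2-SVP in the gas phase stands at 18.4 kcal/mol below the complex of the two partners; C1-C3 is 1.65 Å long (bond order 0.89), N7-C8 is 2.02 Å long (0.73). The point at 76% of that stretch is not the path's end: its energy stands 36.3 kcal/mol above the minimum at the product end of the path. Over the whole path we have a reaction energy that comes to -54.7 kcal/mol in electronic energy between the minima at the two ends of the path at B3LYP-D3(BJ)/def2-SVP in the gas phase.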